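In `C[C:8](=[CH2:9])[CH-:1][N+:6]#[C:4]c1ccc(Br)cc1>>C[C:8]1=[CH:1][N:6]=[C:4](c2ccc(Br)cc2)[CH2:9]1`, a para-bromophenyl group sits on C4 and a methyl group on C8, next to the methylene end C9. As drawn, from left to right, this step is a 1,5-electrocyclisation of a C-vinyl nitrile ylide. The reactant `[CH2:9]=[C:8](C)[CH-:1][N+:6]#[C:4]c1ccc(Br)cc1` is an open chain of five atoms, four carbons and one nitrogen, with C9 at one end and C4 at the other, and it carries two formal charges. C9 is doubly bonded to C8, which is singly bonded to C1. C1 bears one hydrogen and the formal negative charge. Its neighbour N6 bears the formal positive charge and is triply bonded to C4, the carbon that bears the aryl ring. The product `C[C:8]1=[CH:1][N:6]=[C:4](c2ccc(Br)cc2)[CH2:9]1` is a neutral five-membered ring of four carbons and one nitrogen. The new bond is C4-C9, which closes the ring, and no bond between two atoms is gone. C8-C9 drops to a single bond, and C1-C8 rises to a double bond. C4-N6 is triple on the reactant side and double on the product side. C9, with its two hydrogens, is now the ring methylene bonded to both C4 and C8. Reaction energies are differences between the reactant and the product, each at its lowest located minimum; the comparison is of electronic energies in the gas phase; both levels are run on one set of geometries, from B3LYP-D3(BJ)/def2-SVP. This step's reaction energy is -42.7 kcal/mol at B3LYP-D3(BJ)/def2-SVP and -41.0 kcal/mol at B3LYP-D3(BJ)/def2-TZVP; the shift is +1.7 kcal/mol. In this class, with 99 steps counted, the median shift is +1.2 kcal/mol, with eight of ten between +0.6 kcal/mol and +1.9 kcal/mol; this step, one of those counted, lies inside that span. On a further step of the class, the class's rule gives that step's reaction energy at B3LYP-D3(BJ)/def2-TZVP as the one at B3LYP-D3(BJ)/def2-SVP plus 1.2 kcal/mol, allowing 0.7 kcal/mol, as far as that span reaches from the median; such a margin covers the move from one level to the other and says nothing of the error left at the second. For this step the rule yields -42.7 kcal/mol plus 1.2 kcal/mol, that is -41.5 kcal/mol, where B3LYP-D3(BJ)/def2-TZVP gives -41.0 kcal/mol, a gap of 0.5 kcal/mol, inside the margin. B3LYP-D3(BJ)/def2-TZVP puts this step's reaction energy too high: on the same geometries ωB97M-V/def2-TZVP gives -50.3 kcal/mol.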